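Start with what is drawn and nothing more: `Clc1ccc([C:3]2=[CH:9][CH2:7]C[CH2:5]2)cc1>>Clc1ccc([C:3]2=[CH:5]C[CH:7]=[CH:9]2)cc1.[H][H]`. The chlorophenyl group sits on C3, one end of the ring's double bond, and C9 is the other end. C5 stands next to C3 and carries H5, while C7 stands next to C9 and carries H7. An unlabelled ring carbon links C5 to C7. The ring has five members. What the drawing demands can also be listed: H7-C7 breaks, C5-H5 breaks, H7-H5 forms, C7-C9 rises to a double bond, C3-C5 rises to a double bond, and C9-C3 drops to a single bond.

The step drawn here, read from left to right, is a loss of dihydrogen from a five-membered ring (a 1,4-elimination across the ring).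

What would all this cost? The forecaster reasoned that two strong carbon-hydrogen bonds would be paid for with only one hydrogen-hydrogen bond and one extra carbon-carbon pi bond. It reasoned that the two hydrogens would have to meet across the ring, and that this geometry would be tighter in a five-membered ring than in a six-membered one. The forecaster expected a barrier above the heat of reaction, with only slight help from conjugation of the forming diene with the aryl ring. The forecaster judged the reaction uphill in electronic energy, and it expected that same conjugation to offset the cost slightly.

What has to be agreed before any figure means anything? Unless something else is named, an energy here is an electronic energy at ωB97M-V/def2-TZVP on geometries from B3LYP-D3(BJ)/def2-SVP in the gas phase, and a barrier is counted from the reactant at its lowest located minimum. On that footing the calculation arrives at a barrier of 64.6 kcal/mol in electronic energy above the reactant at its lowest located minimum at ωB97M-V/def2-TZVP//B3LYP-D3(BJ)/def2-SVP in the gas phase. The blind forecast of 80.0 kcal/mol for the barrier in electronic energy above the reactant at its lowest located minimum at ωB97M-V/def2-TZVP//B3LYP-D3(BJ)/def2-SVP in the gas phase came out 15.4 kcal/mol too high.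

Is that one figure the whole answer? Vibrations have yet to enter. Zero-point energy is the vibrational energy that a molecule keeps even in its lowest state. Including it, the step shows a barrier of 59.4 kcal/mol in electronic energy with zero-point energy above the reactant at its lowest located minimum at ωB97M-V/def2-TZVP//B3LYP-D3(BJ)/def2-SVP in the gas phase. Thermal terms bring the next figure, a barrier of 59.1 kcal/mol in enthalpy above the reactant at its lowest located minimum at ωB97M-V/def2-TZVP//B3LYP-D3(BJ)/def2-SVP in the gas phase. And once the accounting reaches free energy? Here the step has a barrier of 59.9 kcal/mol in free energy (harmonic, 1 atm) above the reactant at its lowest located minimum at ωB97M-V/def2-TZVP//B3LYP-D3(BJ)/def2-SVP in the gas phase. The treatment of the low modes needs checking as well, and it yields a barrier of 59.8 kcal/mol in free energy (low modes after Grimme, 1 atm) above the reactant at its lowest located minimum at ωB97M-V/def2-TZVP//B3LYP-D3(BJ)/def2-SVP in the gas phase. The standard state is the remaining choice, with a barrier of 59.9 kcal/mol in free energy (harmonic, 1 M) above the reactant at its lowest located minimum at ωB97M-V/def2-TZVP//B3LYP-D3(BJ)/def2-SVP in the gas phase for the harmonic modes. With the low modes treated after Grimme, that choice yields a barrier of 59.8 kcal/mol in free energy (low modes after Grimme, 1 M) above the reactant at its lowest located minimum at ωB97M-V/def2-TZVP//B3LYP-D3(BJ)/def2-SVP in the gas phase.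

How much hangs on the method? On the geometries optimised at B3LYP-D3(BJ)/def2-SVP, the saddle point's and those of the minima on both sides, the barrier in electronic energy above the reactant at its lowest located minimum in the gas phase comes to 61.2 kcal/mol at B3LYP-D3(BJ)/def2-SVP, 65.9 kcal/mol at M06-2X/6-311+G(d,p), 65.7 kcal/mol at M06-2X/def2-TZVP, 61.2 kcal/mol at PBE0-D3(BJ)/def2-TZVP and 64.6 kcal/mol at ωB97M-V/def2-TZVP. Each method can then be held against the one that made the geometries. Set against B3LYP-D3(BJ)/def2-SVP, M06-2X/6-311+G(d,p)//B3LYP-D3(BJ)/def2-SVP raises the barrier, counted from the reactant at its lowest located minimum, by 4.8 kcal/mol, both in electronic energy in the gas phase. Set against B3LYP-D3(BJ)/def2-SVP, M06-2X/def2-TZVP//B3LYP-D3(BJ)/def2-SVP raises the barrier, counted from the reactant at its lowest located minimum, by 4.5 kcal/mol, both in electronic energy in the gas phase. Set against B3LYP-D3(BJ)/def2-SVP, PBE0-D3(BJ)/def2-TZVP//B3LYP-D3(BJ)/def2-SVP moves the barrier, counted from the reactant at its lowest located minimum, by 0.0 kcal/mol, which counts as about the same, both in electronic energy in the gas phase.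

Where does the step lead? The calculation ends the path at a 31.9 kcal/mol reaction energy in electronic energy between the minima at the two ends of the path at ωB97M-V/def2-TZVP//B3LYP-D3(BJ)/def2-SVP in the gas phase. Beside it stands a 32.1 kcal/mol reaction energy in electronic energy between the minima at the two ends of the path at B3LYP-D3(BJ)/def2-SVP in the gas phase. One more figure remains, a 33.1 kcal/mol reaction energy in electronic energy between the separate, relaxed molecules of the two sides at ωB97M-V/def2-TZVP//B3LYP-D3(BJ)/def2-SVP in the gas phase. The blind forecast of 30.0 kcal/mol for the reaction energy in electronic energy between the separate, relaxed molecules of the two sides at ωB97M-V/def2-TZVP//B3LYP-D3(BJ)/def2-SVP in the gas phase came out 3.1 kcal/mol too low.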